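Start with the molecule at rest, every bond still as drawn: `[H]/N=C(/C)C1C[CH:7]1[C:6](=O)[NH2:4]`. It is a cyclopropane with two substituents on neighbouring ring carbons. One is an imine carbon that also carries a methyl group. The other, on C7, is a primary amide: the carbonyl carbon C6 is attached to C7, and the amide nitrogen N4 carries H4 and a second hydrogen.

The products are `[H]/N=C(/C)C1C[CH2:7]1` and `O=[C:6]=[NH:4]`. Comparing the two sides atom by atom tells what has to happen. The amide group leaves the ring as a separate small molecule, so C7-C6 breaks. H4 ends up on the ring carbon, so N4-H4 breaks and C7-H4 forms. The imine side chain and the three-membered ring are drawn the same on both sides. The whole reaction is `[H]/N=C(/C)C1C[CH:7]1[C:6](=O)[NH2:4]>>[H]/N=C(/C)C1C[CH2:7]1.O=[C:6]=[NH:4]`.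

The four reacting atoms C7, C6, N4 and H4 make up a ring of four atoms at the transition state. H4 has to travel from N4 across to C7 while C6 lets go of C7.

That leaves several things open for somebody planning to use such a fragmentation. How high is the climb? Where along the bond changes does the top lie? Does the path run through in one go, or is there a stop on the way? And how do the three bonds stand at different places between the two ends?

Two conventions are needed for what comes next. For the bonds, bond orders are Wiberg bond orders in the IAO basis and charges are IAO charges. For the energies, energies are given in electronic energy at B3LYP-D3(BJ)/def2-SVP in the gas phase, unless something else is named, and a barrier is counted from the minimum at the reactant end of the path.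

Look at H4 on the way up, sitting between its old partner N4 and its new partner C7, and at the link that holds the amide carbon to the ring. In the calculation, at 26% of the stretch of the path in which the bonds change the electronic energy at B3LYP-D3(BJ)/def2-SVP in the gas phase is 68.8 kcal/mol above the minimum at the reactant end of the path, with C7-H4 at 1.48 Å (bond order 0.21), N4-H4 at 1.25 Å (0.58), C7-C6 at 1.75 Å (0.69).

Next, the top of the hill. As for its location, the transition state lies at 35% of the stretch of the path in which the bonds change. On the same matter, judged by how far the bond changes have come, the transition state is central. The optimised saddle point stands for a barrier in electronic energy above the minimum at the reactant end of the path at B3LYP-D3(BJ)/def2-SVP in the gas phase that comes to 76.5 kcal/mol. Repeating the energy on the same geometries yields a barrier in electronic energy above the minimum at the reactant end of the path at ωB97M-V/def2-TZVP//B3LYP-D3(BJ)/def2-SVP in the gas phase that comes to 79.0 kcal/mol.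

Is there a resting place anywhere between the two ends? On this question the path runs in one stage.

How does each of the three bonds pass its own midpoint? For the bond that gives up the hydrogen, N4-H4 is half changed at 29% of the stretch of the path in which the bonds change. For the bond that takes it, C7-H4 is half changed at 36% of that stretch. For the link between ring and amide carbon, C7-C6 is half changed at 39% of that stretch.

What remains is the product end. The things to look at there are the distance between C7 and the departing carbon C6, the new bond from C7 to H4, and how much energy is still stored in the pair of fragments. Computed for that end of the stretch, at 99% of the stretch of the path in which the bonds change the electronic energy at B3LYP-D3(BJ)/def2-SVP in the gas phase is 41.5 kcal/mol above the minimum at the reactant end of the path, with C7-H4 at 1.08 Å (bond order 0.86), N4-H4 at 1.82 Å (0.02), C7-C6 at 2.38 Å (0.04).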